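Task: follow the reaction `O=[C:7]=[C:1](F)F.CCC[C:8]#[C:5]C>>CCC[C:8]1=[C:5](C)[C:1](F)(F)[C:7]1=O` from the reactant end of its path to the product end, and state the barrier, the place of the transition state and the order in which the bonds change.

At the reactant end stand two molecules, `O=[C:7]=[C:1](F)F` and `CCC[C:8]#[C:5]C`. In the first, C7 is the central carbon, doubly bonded to the oxygen on one side and to C1 on the other, and C1 carries both fluorines. In the second, C8 and C5 share a triple bond; C8 bears a propyl chain and C5 a methyl group. The product as drawn is `CCC[C:8]1=[C:5](C)[C:1](F)(F)[C:7]1=O`, with a four-membered ring of C1, C5, C8 and C7. In that ring the oxygen stays on C7, the fluorines stay on C1, and the propyl chain and the methyl group stay on their alkyne carbons. Two bonds form, and each joins a carbon of the first molecule to a carbon of the second: C1-C5 and C7-C8. C1-C7 drops to a single bond, and C8-C5 is drawn as a double bond in the ring. As drawn, from left to right, this step is a [2+2] cycloaddition of a ketene with an alkyne to a cyclobutenone.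

Two conventions apply from here on. Energies are given in electronic energy at B3LYP-D3(BJ)/def2-SVP in the gas phase and a barrier is counted from the complex of the two partners, unless something else is named. The bond orders are of Wiberg's kind, in the IAO basis. The path has a single stage.

Where on the stretch of changing bonds does the transition state lie? The transition state comes at 18% of the stretch of the path in which the bonds change. Judged by how far the bond changes have come at the transition state, 21% on average (under 40% early, over 60% late), the transition state is early; the per cent of the stretch says where it lies on the way, which is another measure.

How high is the barrier of this step? The calculation places a 5.0 kcal/mol barrier at B3LYP-D3(BJ)/def2-SVP in the gas phase, in electronic energy, above the complex of the two partners on this path. Beside it stands a 6.9 kcal/mol barrier at ωB97M-V/def2-TZVP//B3LYP-D3(BJ)/def2-SVP in the gas phase, in electronic energy, above the complex of the two partners.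

Which of the two new bonds has come further at the transition state? At the transition state, C7-C8 is further along than C1-C5.

The atoms to look at next are C7 and C8, then C1 and C5. 25% of the way along the stretch of the path in which the bonds change, the electronic energy at B3LYP-D3(BJ)/def2-SVP in the gas phase lies 3.9 kcal/mol above the complex of the two partners; C1-C5 measures 2.69 Å (bond order 0.16), C7-C8 measures 1.70 Å (0.60).

Do the two new bonds change together, or one after the other? Along the path C1-C5 lags behind C7-C8. In terms of the stretch, C7-C8 is half changed at 22% of the stretch of the path in which the bonds change, and C1-C5 is half changed at 66% of that stretch.

The pair C1 and C5 is the one to read at the next point. 74% of the way along the stretch of the path in which the bonds change, the electronic energy at B3LYP-D3(BJ)/def2-SVP in the gas phase lies 10.6 kcal/mol below the complex of the two partners; C1-C5 measures 2.08 Å (bond order 0.60), C7-C8 measures 1.51 Å (0.90).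

The path goes on beyond the point at 74% of that stretch: the energy there is still 58.1 kcal/mol above the minimum at the product end of the path. The path as a whole carries a -68.7 kcal/mol reaction energy at B3LYP-D3(BJ)/def2-SVP in the gas phase, in electronic energy, between the minima at the two ends of the path.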